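Question: which bonds change when a tertiary alcohol meets carbon dioxide in this step, how high is its barrier, and what margin belongs on a further step of its class?

In `C#C[C:5](C)([OH:1])[CH3:2].O=[C:3]=[O:4]>>O=[C:3]([OH:4])[CH3:2].C#C[C:5](C)=[O:1]`, C5 of the alcohol `C#C[C:5](C)([CH3:2])[OH:1]` bears the hydroxyl oxygen O1, the methyl carbon C2, a second methyl group and an ethynyl group, and O1 bears H1. The partner `O=[C:3]=[O:4]` has C3 between O4 and a second oxygen, each joined to it by a double bond. What changes in this step is this: a carbon-carbon bond forms, a hydrogen-oxygen bond forms, a carbon-carbon bond breaks, a hydrogen-oxygen bond breaks, a carbon-oxygen single bond becomes a double bond and a carbon-oxygen double bond becomes a single bond; the class of this step holds steps that start from two molecules, taken from a public data set and computed anew, that share one pattern of such changes with it. For the class it counts which bonds change and which of them share an atom, nothing else in the molecules; no member has more than 10 non-hydrogen atoms.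

The methyl carbon C2 is the atom shared by two of the changes: C2-C5 breaks and C2-C3 forms. The hydrogen H1 is shared in the same way: H1-O1 breaks and O4-H1 forms. C5-O1 rises to a double bond, and C3-O4 drops to a single bond. At the saddle point C2, C3, O4, H1, O1 and C5 form a ring of six atoms. In the product acetic acid, `[CH3:2][C:3](=O)[OH:4]`, C3 now bears a methyl group, a hydroxyl group and a doubly bonded oxygen. In the ketone `C#C[C:5](C)=[O:1]`, C5 now bears the doubly bonded O1, a methyl group and the ethynyl group.

In this class two molecules meet at the saddle point; its barriers here are measured from the separated molecules, at B3LYP-D3(BJ)/def2-SVP, on that level's own geometries and harmonic frequencies, each gas ideal at 1 atm, 298.15 K. To the electronic barrier are added the changes in zero-point energy and thermal enthalpy and the entropy term, which is minus the temperature times the change in entropy. This step's barrier: 67.5 kcal/mol in electronic energy, 75.9 kcal/mol in free energy; the correction is +8.4 kcal/mol. By itself the entropy term is +10.5 kcal/mol: two molecules that moved freely are one unit at the saddle point, and that motion is now vibration. 109 steps counted for the class: a median correction of +10.8 kcal/mol, four in five between +9.4 kcal/mol and +12.7 kcal/mol; this step's correction lies under that range. The rule to carry over: electronic barrier plus 10.8 kcal/mol gives the barrier in free energy, within 1.9 kcal/mol for at least four in five counted steps. On this step the rule predicts 78.3 kcal/mol, the calculation finds 75.9 kcal/mol, 2.4 kcal/mol away, outside the margin. With the geometries unchanged, a better level, ωB97M-V/def2-TZVP, gives this step an electronic barrier of 78.6 kcal/mol.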